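Which bonds change in this step, and what is left at the carbon once they have?

Start with the groups on the reacting atoms, as the drawing has them: `C[Si:7](C)(C)[C:8](c1ccc(Cl)cc1)=[O:4]>>C[Si:7](C)(C)[O:4][C:8]c1ccc(Cl)cc1`. The step drawn here, read from left to right, is a 1,2-shift of silicon from carbon to oxygen in an acylsilane.

On the left, C8 is a carbonyl carbon with three neighbours. O4 is joined to it by a double bond and to nothing else. Si7 is the second neighbour of C8, and three methyl groups sit on Si7, which together with it form a trimethylsilyl group. The third neighbour is a benzene ring, bound through one ring carbon, with a chlorine para to C8. Neither side carries a formal charge. Now take the bonds one at a time. The Si7-O4 bond forms. The Si7-C8 bond breaks. C8-O4 drops to a single bond. On the right, O4 has two neighbours, Si7 and C8, and bridges them. C8 has two neighbours as well, O4 and the ring, with no hydrogen on it, and is drawn as a carbene carbon.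

The structures are the gas-phase ones throughout, and a solvent model is laid on them in single-point calculations; the barriers told here are electronic energies, all at B3LYP-D3(BJ)/def2-SVP; as its zero a barrier has the reactant at its lowest located minimum. This step's barrier stands at 35.2 kcal/mol in the gas phase and at 37.0 kcal/mol in a conductor-like polarizable continuum model of acetonitrile: a change of +1.8 kcal/mol. Among the steps counted for the class, 105 in all, this change of medium moves the barrier by +1.0 kcal/mol in the median; +0.2 kcal/mol to +1.7 kcal/mol covers eight of ten steps; this step is one of the counted; it lies above that span. Where a further step of this class comes in, add 1.0 kcal/mol to the value in the gas phase, and the result estimates that step's barrier in the conductor-like model of acetonitrile, in most cases within 0.8 kcal/mol (so far does the span reach from its median); the margin is as wide as the shift scatters in the class and says nothing of a model's accuracy; at 0.8 kcal/mol the margin is over half of the median's 1.0 kcal/mol: the rule says which way the barrier shifts rather than how far. Worked through for this step, 35.2 kcal/mol plus 1.0 kcal/mol equals 36.2 kcal/mol; the barrier computed in the conductor-like model of acetonitrile is 37.0 kcal/mol; the two lie 0.8 kcal/mol apart, inside the margin; with nothing added the gap would be 1.8 kcal/mol; a step past the span's end nearer the median may still be inside the margin, which goes by the longer side.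

How often such an estimate holds was counted on some computed cases of the class; for further cases it may hold less often.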